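`C[N+:3](C)([CH2:6][CH3:4])[CH-:2]C#N`

What does one group on C2 do to this step, to its barrier and to the bonds at its saddle point?

Two reactions stand side by side. The cyano member is `C[N+:3](C)([CH2:6][CH3:4])[CH-:2]C#N>>[CH2:4]=[CH2:6].C[N:3](C)[CH2:2]C#N`, and the 3-fluorophenyl member is `C[N+:3](C)([CH2:6][CH3:4])[CH-:2][c:1]1cccc(F)c1>>[CH2:4]=[CH2:6].C[N:3](C)[CH2:2][c:1]1cccc(F)c1`. In each, N3 carries a formal positive charge and its neighbour C2 a formal negative one. H4 sits on C4 in the reactant and on C2 in the amine product. H4-C2 forms, H4-C4 breaks, C6-N3 breaks, and C4-C6 rises to a double bond. One molecule of `C=C` leaves, and a neutral amine stays behind. The two reactions differ in the group on C2 and in nothing else, and C2 is an atom that gains a bond. The group therefore sits directly on a reacting atom. Does the barrier respond to it, and in which direction? Do the bonds at the saddle point respond too?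

How high is the step in each member? Unless something else is named, an energy here is an electronic energy at ωB97M-V/def2-TZVP on geometries from B3LYP-D3(BJ)/def2-SVP in the gas phase, and a barrier is counted from the reactant at its lowest located minimum. Set side by side, from the cyano member to the 3-fluorophenyl member the barrier in electronic energy above the reactant at its lowest located minimum at ωB97M-V/def2-TZVP//B3LYP-D3(BJ)/def2-SVP in the gas phase goes down by 6.5 kcal/mol, from 26.0 kcal/mol to 19.5 kcal/mol.

What does the new bond at C2 look like at the saddle point? The group stands on C2. The bond to look at is H4-C2. In the optimised structures, H4-C2 at the transition state of the cyano member, 1.60 Å, is shorter than that bond at the transition state of the 3-fluorophenyl member, 1.67 Å.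

What happens on the other side of C2? N3 is bonded to C2, and the bond that N3 loses is C6-N3. Here the calculation finds that C6-N3 at the transition state of the 3-fluorophenyl member, 2.24 Å, is longer than that bond at the transition state of the cyano member, 2.19 Å.

What about the remaining distance, H4-C4, and the progress of each bond? Bond orders are Wiberg bond orders in the IAO basis, at B3LYP-D3(BJ)/def2-SVP. The two members are about the same in the H4-C4 distance, the share of its change in bond order that H4-C2 has made, the share of its change in bond order that H4-C4 has made and the share of its change in bond order that C6-N3 has made, all at the transition state.

Which bond is further along inside each member? At the transition state of the cyano member, H4-C4 and H4-C2 are about equally far along, and at the transition state of the cyano member, H4-C2 is less advanced than C6-N3. H4-C4 and H4-C2 are about equally far along at the transition state of the 3-fluorophenyl member, and at the transition state of the 3-fluorophenyl member, C6-N3 is further along than H4-C2.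

Where on the path does the saddle point stand? The transition state is central in both members.

Where does each step end, once the alkene and the amine have parted? The reaction energy in electronic energy between the separate, relaxed molecules of the two sides at ωB97M-V/def2-TZVP//B3LYP-D3(BJ)/def2-SVP in the gas phase for the cyano member, -14.8 kcal/mol, is higher than that for the 3-fluorophenyl member, -27.1 kcal/mol.

Which H4-C2 distance goes with the lower barrier in this pair?

In this pair the lower barrier in electronic energy above the reactant at its lowest located minimum at ωB97M-V/def2-TZVP//B3LYP-D3(BJ)/def2-SVP in the gas phase goes with the longer H4-C2 distance at the transition state.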